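A: In `C[C:4](C)=[S+:2][O-:3].FC(F)(F)c1ccc([C:6]#[CH:1])cc1>>C[C:4]1(C)[S:2][O:3][C:6](c2ccc(C(F)(F)F)cc2)=[CH:1]1`, which bonds change, and how high is the barrier that the ring closure has to pass?

B: Five atoms make up the ring in which the bonds change at the saddle point: C4, S2, O3, C6 and C1. Let us go round it from the structures. On the left, C4 carries two methyl groups and a double bond to S2, and S2 carries O3. As drawn, S2 bears a formal positive charge and O3 a formal negative one. Three of the five atoms therefore come from one molecule, where they are already joined in a chain. The other two, C6 and C1, are the ends of a carbon-carbon triple bond. C1 carries a hydrogen, and C6 carries a benzene ring with a trifluoromethyl group in the para position.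

Now look at the two ends of the chain, C4 and O3, and at the two ends of the triple bond. Each end of the chain can meet one alkyne carbon, and the product as drawn tells you the pairing: C4 meets C1, and O3 meets C6, the carbon with the aryl ring. So two bonds form, C4-C1 and O3-C6. C4-S2 drops to a single bond, and C1-C6 drops to a double bond. In the product, C4 has four single bonds, to its two methyl groups, to S2 and to C1, and the formal charges on S2 and O3 are gone. C6 keeps its aryl ring, C1 keeps its hydrogen, and the double bond between them now lies in the ring. No atom leaves, so the product holds every atom of the two reactants.

Energies are electronic, at B3LYP-D3(BJ)/def2-SVP; the barrier is counted from the complex of the two partners; each number in a solvent rests on single points at the gas-phase geometries and is set against the gas phase; 0.5 kcal/mol or less counts as about the same. For this step the calculation finds a barrier of 21.5 kcal/mol in the gas phase. The saddle point here is the one whose ring holds C4, S2, O3, C6 and C1. The conductor-like model raises the barrier by 0.1 kcal/mol in acetonitrile and raises it by 0.1 kcal/mol in toluene: both count as about the same as in the gas phase. SMD lowers the barrier by 0.4 kcal/mol in acetonitrile and lowers it by 0.2 kcal/mol in toluene: both count as about the same as in the gas phase. Which of the two continuum models is used, the conductor-like one or SMD, moves the barrier by no more than 0.5 kcal/mol for either solvent. The two methyl groups on C4 stay as drawn on both sides of the arrow. The charges are IAO charges. The labelled atoms are C4, S2 and O3 of the chain and C6 and C1 of the alkyne; at them C4-C1 and O3-C6 form, C4-S2 drops to a single bond, C1-C6 drops to a double bond, and S2-O3 is drawn single on both sides. At the transition state the labelled atoms bear 0.29 e less charge, signs aside, than at the reactant end of the path. Of every 100 steps computed alike whose labelled atoms bear over 0.10 e less charge, signs aside, at the transition state, acetonitrile in the conductor-like model lowers the barrier in 31, leaves it about the same in 35 and raises it in 34: this step is one of the 35 with about the same barrier; in SMD acetonitrile leaves this step's barrier about the same. B3LYP-D3(BJ)/def2-SVP puts this step's gas-phase barrier too low: on the same geometries ωB97M-V/def2-TZVP gives 28.9 kcal/mol.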